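`Fc1ccc([C:8]#[N+:6][CH2-:4])cc1.COC(=O)OC[C:2]#[CH:9]`

We have two bonds to make, C8-C9 and C4-C2, and the drawing marks none for breaking: `Fc1ccc([C:8]#[N+:6][CH2-:4])cc1.COC(=O)OC[C:2]#[CH:9]>>COC(=O)OC[C:2]1=[CH:9][C:8](c2ccc(F)cc2)=[N:6][CH2:4]1`. As drawn, from left to right, this step is a 1,3-dipolar cycloaddition of a nitrile ylide to an alkyne.

Let us go through the partners atom by atom. In `Fc1ccc([C:8]#[N+:6][CH2-:4])cc1` the fluorophenyl ring stands on C8, N6 links C8 to C4 and carries the formal positive charge, and C4 is a methylene end with the formal negative charge. In `COC(=O)OC[C:2]#[CH:9]` the terminal carbon C9 carries a hydrogen, and C2 carries the methylene group that leads to the methyl carbonate. C8 joins C9 and C4 joins C2, so a ring closes. Counting round the product `COC(=O)OC[C:2]1=[CH:9][C:8](c2ccc(F)cc2)=[N:6][CH2:4]1`, we pass C2, C9, C8, N6 and C4: a ring of five atoms. C9-C2 and C8-N6 are each a triple bond on the left and a double bond in that ring.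

The drawing takes us this far, and now we want a height. How high is the barrier on the way from these two molecules to the product? And how far does that number differ from one level of theory to another?

The saddle point and the minima on both sides were optimised at B3LYP-D3(BJ)/def2-SVP, the geometry's own level. The other two levels, PBE0-D3(BJ)/def2-SVP and ωB97X-D/6-311+G(d,p), enter as single points on those geometries. We keep one convention on the board: read every energy as electronic energy at B3LYP-D3(BJ)/def2-SVP in the gas phase unless the sentence names something else, and every barrier as measured from the separated molecules.

We start with the shifts, taking the level whose name shares its basis set with the geometry's own. Set against B3LYP-D3(BJ)/def2-SVP, PBE0-D3(BJ)/def2-SVP//B3LYP-D3(BJ)/def2-SVP moves the barrier, counted from the separated molecules, by 0.8 kcal/mol, which counts as about the same, both in electronic energy in the gas phase. Now for the third name on our list, which brings a basis set of its own. Set against B3LYP-D3(BJ)/def2-SVP, ωB97X-D/6-311+G(d,p)//B3LYP-D3(BJ)/def2-SVP raises the barrier, counted from the separated molecules, by 3.2 kcal/mol, both in electronic energy in the gas phase.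

With the shifts written up, we turn to the barriers themselves, keeping the same order of levels. Level after level on the same structures (the saddle point and the minima on both sides, from B3LYP-D3(BJ)/def2-SVP), the barrier in electronic energy above the separated molecules in the gas phase reads 3.2 kcal/mol at B3LYP-D3(BJ)/def2-SVP, 2.4 kcal/mol at PBE0-D3(BJ)/def2-SVP and 6.4 kcal/mol at ωB97X-D/6-311+G(d,p).

One line remains open on the board, and it concerns the two ends of the step. What separates the molecules on the left from the ring on the right? Our board carries a reaction energy in electronic energy between the separate, relaxed molecules of the two sides at B3LYP-D3(BJ)/def2-SVP in the gas phase that comes to -96.6 kcal/mol. Beside it we put a reaction energy in electronic energy between the separate, relaxed molecules of the two sides at PBE0-D3(BJ)/def2-SVP//B3LYP-D3(BJ)/def2-SVP in the gas phase that comes to -107.2 kcal/mol. The third entry is a reaction energy in electronic energy between the separate, relaxed molecules of the two sides at ωB97X-D/6-311+G(d,p)//B3LYP-D3(BJ)/def2-SVP in the gas phase that comes to -99.6 kcal/mol.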